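`[C-:3]#[O+:4].O=[C:10]=[N:7][CH3:6]>>O=[C:10]([N:7]=[C:3]=[O:4])[CH3:6]` is the first reaction of this case, and `C=[NH:5].[H]/[N:1]=[N:12]\O>>C=[N:5][NH:1][NH:12]O` is the second reaction. Between the reaction of carbon monoxide with methyl isocyanate and the reaction of methanimine with hydroxydiazene, which barrier stands higher in electronic energy, which in free energy, and what becomes of the gap between them on the way from the one kind of energy to the other?

Take the first reaction. Carbon monoxide enters as C3 and O4, joined by a triple bond, with a formal negative charge on C3 and a formal positive charge on O4. Methyl isocyanate carries its methyl carbon C6 on N7. N7 is doubly bonded to C10, and C10 is doubly bonded to an oxygen atom. The product is acetyl isocyanate. Reading the labels across the arrow, N7-C3 forms, which links the carbon of carbon monoxide to the nitrogen. C6-C10 forms, which places the methyl group on the carbon that bears the carbonyl oxygen. C6-N7 breaks, which takes the methyl group off the nitrogen. C10-N7 drops to a single bond. C3-O4, triple on the left, is drawn as a double bond on the right, and the formal charges of the left side are gone. The three hydrogen atoms of the methyl group ride with C6 and take no part in any change.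

What stands at the end that was absent at the start is a carbon-carbon bond, and with it an acetyl group on N7. An isocyanate unit appears on both sides of the arrow, yet it is built differently. On the left its carbon is C10; on the right its carbon is C3 and its oxygen is O4. N7 is the one atom that belongs to the unit on both sides.

The second reaction is built from other atoms. Methanimine has a methylene carbon doubly bonded to N5, and N5 bears the hydrogen atom H5. Hydroxydiazene has N1 doubly bonded to N12; N1 bears a hydrogen atom and N12 bears a hydroxyl group. Across the arrow, N5-N1 forms, which links the imine nitrogen to the diazene. H5-N12 forms, which gives the hydroxyl-bearing nitrogen a hydrogen atom it lacks on the left. N5-H5 breaks, which strips the imine nitrogen of its hydrogen. N12-N1 drops to a single bond. At the transition state the reacting atoms form a ring of four atoms. The methylene carbon keeps its double bond to N5 on both sides of the arrow, the hydrogen on N1 stays on N1, and the hydroxyl group stays on N12. What stands at the end that was absent at the start is an unbranched chain of three nitrogen atoms, N5, N1 and N12, capped at one end by the methylene carbon and at the other by the hydroxyl oxygen.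

Laid next to each other, the drawings share a frame. In each, two bonds form and one breaks, and the bond that breaks ends at a nitrogen atom. Every atom on the left reappears on the right. The group that departs from that nitrogen is a methyl group in the first reaction and a hydrogen atom in the second reaction. The methyl group moves to a neighbouring carbon within methyl isocyanate, whereas the hydrogen atom passes from the imine to the diazene. Carbon stands at one end of every changing bond in the first reaction and at none in the second reaction, and the same contrast holds for oxygen at one changing bond of the first reaction. Read across the methyl shift and the hydrogen transfer, one or more of the bonds that form or break in the second reaction end at a hydrogen atom, in the first reaction none does; both start from two molecules and end as one; the two are paired because their electronic barriers lie within 5.0 kcal/mol, their heavy atoms within three, they share no molecule and are not of one class. Both products are open chains as drawn, with no ring in either.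

All barriers here stand at ωB97M-V/def2-TZVP on geometries from B3LYP-D3(BJ)/def2-SVP in the gas phase; each barrier is counted from the separated molecules. Temperature 298.15 K; zero-point and thermal terms from a frequency calculation at B3LYP-D3(BJ)/def2-SVP.

For the first reaction, in kcal/mol: 66.6 in electronic energy, 66.0 with zero-point energy, 65.2 as an enthalpy, 75.6 as a free energy (harmonic, 1 atm), 73.6 as a free energy (low modes after Grimme, 1 M). The barrier of the second reaction, kind by kind, in kcal/mol: 69.9 (electronic energy), 69.4 (with zero-point energy), 68.2 (enthalpy), 80.8 (free energy, harmonic, 1 atm), 78.9 (free energy, low modes after Grimme, 1 M).

Moving the standard state from 1 atm to 1 M lowers both free-energy barriers by 1.9 kcal/mol at 298.15 K (RT ln 24.46): in each reaction two molecules become one saddle point. Apart from the standard state, the last step moves the first reaction's barrier by -0.1 and the second's by 0.0 kcal/mol: the low modes' treatment after Grimme.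

In electronic energy the second reaction's barrier is the higher by 3.3 kcal/mol, in free energy (low modes after Grimme, 1 M) by 5.3 kcal/mol: the gap has grown by 2.0 kcal/mol. Zero-point energy changes the first reaction's barrier less the second's by -0.1, the step to enthalpy by +0.4, the step to free energy by -2.2 and the last step by -0.1 kcal/mol; a plus raises the first reaction's barrier against the second's. The largest of the four parts is that of the step to free energy; in 42 of every 100 pairs of this kind (a hydrogen at the changing bonds in one reaction alone; both from two molecules to one) chosen as this one is, computed alike, in which one step leads at all, the same step leads. From enthalpy to free energy (harmonic, 1 atm) the second reaction's barrier shifts by +12.6 and the first reaction's by +10.4 kcal/mol; 2.2 kcal/mol lies between the two steps, and the higher one is the second reaction's. The first reaction: translation +10.4, rotation +2.1, vibrations -2.1 kcal/mol: together the step of +10.4 kcal/mol from enthalpy to free energy (harmonic, 1 atm). Of the second reaction's step of +12.6 kcal/mol from enthalpy to free energy (harmonic, 1 atm), translation gives +10.3, rotation +4.2, the vibrations -1.9 kcal/mol. 2.0 kcal/mol of what lies between the two steps comes from the motion of whole molecules (translation and rotation); in the vibrations the two steps differ by 0.5 kcal/mol or less; the larger of the two differences comes from the motion of whole molecules in 82 of 100 pairs of this kind in which this step leads. In 67 of 100 pairs of this kind the zero-point step is the lower where a hydrogen is among the atoms whose bonds form or break; in this pair the two zero-point steps are about the same; here every pair of the kind is counted, whichever step leads, and only the two zero-point steps are compared.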